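What can be read off the drawing is where the groups stand. In `Fc1ccc([N:4]=[N+:1]=[N-:8])cc1` the fluorophenyl ring is bonded to N4, N1 is the central nitrogen and N8 the terminal one; in `Br[C:5]#[CH:3]` bromine is bonded to C5 and a hydrogen to C3. The step as drawn is `Fc1ccc([N:4]=[N+:1]=[N-:8])cc1.Br[C:5]#[CH:3]>>Fc1ccc(-[n:4]2[n:1][n:8][cH:3][c:5]2Br)cc1`. Two bonds form, N4-C5 and N8-C3, so the nitrogen with the ring and the carbon with the bromine become neighbours in the five-membered ring of the product. As drawn, from left to right, this step is a 1,3-dipolar cycloaddition of an azide to an alkyne.

At the saddle point the reacting atoms form a ring of five. That saddle point and the minima on both sides were optimised at B3LYP-D3(BJ)/def2-SVP, and each further level is a single point on those structures. Two questions stand open. How high is the barrier at the level of the geometry, and what does the whole step release? And how far does each number differ from one level to the next?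

The setting, unless another is named: electronic energy, B3LYP-D3(BJ)/def2-SVP, the gas phase, with a barrier measured from the separated molecules. For the climb to the saddle point, the calculation has a barrier that comes to 14.0 kcal/mol above the separated molecules, in electronic energy at B3LYP-D3(BJ)/def2-SVP in the gas phase. Between the two ends of the step lies a reaction energy that comes to -72.6 kcal/mol between the separate, relaxed molecules of the two sides, in electronic energy at B3LYP-D3(BJ)/def2-SVP in the gas phase.

Consider next B3LYP-D3(BJ)/def2-TZVP, on the structures already named. This single point assigns the step a barrier that comes to 17.1 kcal/mol above the separated molecules, in electronic energy at B3LYP-D3(BJ)/def2-TZVP//B3LYP-D3(BJ)/def2-SVP in the gas phase. For the two ends it yields a reaction energy that comes to -66.1 kcal/mol between the separate, relaxed molecules of the two sides, in electronic energy at B3LYP-D3(BJ)/def2-TZVP//B3LYP-D3(BJ)/def2-SVP in the gas phase. With B3LYP-D3(BJ)/def2-SVP as the reference, B3LYP-D3(BJ)/def2-TZVP//B3LYP-D3(BJ)/def2-SVP gives a barrier, counted from the separated molecules, that is 3.1 kcal/mol higher, in electronic energy in the gas phase.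

Another name comes in with PBE0-D3(BJ)/def2-SVP. What does it give for the saddle point? The single point carries a barrier that comes to 14.2 kcal/mol above the separated molecules, in electronic energy at PBE0-D3(BJ)/def2-SVP//B3LYP-D3(BJ)/def2-SVP in the gas phase. Its counterpart for the ends of the step is a reaction energy that comes to -81.1 kcal/mol between the separate, relaxed molecules of the two sides, in electronic energy at PBE0-D3(BJ)/def2-SVP//B3LYP-D3(BJ)/def2-SVP in the gas phase. With B3LYP-D3(BJ)/def2-SVP as the reference, PBE0-D3(BJ)/def2-SVP//B3LYP-D3(BJ)/def2-SVP moves the barrier, counted from the separated molecules, by no more than 0.2 kcal/mol, in electronic energy in the gas phase: the two values count as about the same.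

The basis set then changes under that name. Here the saddle point has a barrier that comes to 16.8 kcal/mol above the separated molecules, in electronic energy at PBE0-D3(BJ)/def2-TZVP//B3LYP-D3(BJ)/def2-SVP in the gas phase. The ends of the step are separated by a reaction energy that comes to -76.2 kcal/mol between the separate, relaxed molecules of the two sides, in electronic energy at PBE0-D3(BJ)/def2-TZVP//B3LYP-D3(BJ)/def2-SVP in the gas phase. With B3LYP-D3(BJ)/def2-SVP as the reference, PBE0-D3(BJ)/def2-TZVP//B3LYP-D3(BJ)/def2-SVP gives a barrier, counted from the separated molecules, that is 2.8 kcal/mol higher, in electronic energy in the gas phase.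

One level remains, ωB97X-D/def2-SVP. On the structures of the saddle point and the minima, the calculation arrives at a barrier that comes to 18.7 kcal/mol above the separated molecules, in electronic energy at ωB97X-D/def2-SVP//B3LYP-D3(BJ)/def2-SVP in the gas phase. For the whole step it has a reaction energy that comes to -78.5 kcal/mol between the separate, relaxed molecules of the two sides, in electronic energy at ωB97X-D/def2-SVP//B3LYP-D3(BJ)/def2-SVP in the gas phase. With B3LYP-D3(BJ)/def2-SVP as the reference, ωB97X-D/def2-SVP//B3LYP-D3(BJ)/def2-SVP gives a barrier, counted from the separated molecules, that is 4.7 kcal/mol higher, in electronic energy in the gas phase.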